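`[Au+:2]<-1(<-[C:4](c2c(cc(C(=O)c3c(N(C)C)c(nc(c3CC)C)O)cc2)[NH2:5])#[C:3]1C)<-[C:1]1N(CCN1c1c(cc(C)cc1C)C)c1c(C)cc(C)cc1C`

Next to the metal sit the ring carbon C1 and the alkyne carbons C4 and C3, which Au2 holds side-on. Here is the step, drawn from the cationic gold alkyne complex to the gold-bound ring product: `[Au+:2]<-1(<-[C:4](c2c(cc(C(=O)c3c(N(C)C)c(nc(c3CC)C)O)cc2)[NH2:5])#[C:3]1C)<-[C:1]1N(CCN1c1c(cc(C)cc1C)C)c1c(C)cc(C)cc1C>>[Au:2](<-[C:1]1N(c2c(cc(C)cc2C)C)CCN1c1c(C)cc(cc1C)C)[C:4]1=[C:3]([NH2+:5]c2c1ccc(c2)C(=O)c1c(N(C)C)c(nc(C)c1CC)O)C`. At the start Au2 holds a dimesityl imidazolidinylidene carbene. The step is the attack of an ortho heteroatom on an aryl alkyne bound to gold. The alkyne carries a methyl group on C3 and an aryl ring on C4, and the amino nitrogen N5 sits on the aryl carbon next to the one bearing C4. The neural network potential OrbMol v2 produced both geometries and energies. As the drawing has it, C3-N5 forms, and Au2-C3 breaks. This is a single step of the cycle, from a complex taken as already formed. The whole carries a single positive charge overall, and the counterion was left out. A ketone on the same aryl ring links it to a pyridine ring with dimethylamino, ethyl, methyl and hydroxyl groups. In the end drawing, N5, C3 and C4 belong to a new ring fused to the aryl ring, and Au2 stays bonded to C1 and C4.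

The drawing leaves some things open. How far has N5 come at the saddle point? How far has the metal slipped from C3 by then? Does the alkyne unit stretch early or late? What happens to the carbene side of the metal? And what does the whole step cost?

Start with the forming bond. C3-N5 is 2.30 Å at the saddle and 1.52 Å at the end. At the start Au2-C3 is 2.25 Å, at the transition state 2.73 Å, at the end 3.08 Å. Au2-C4 goes from 2.23 Å at the start to 2.08 Å at the saddle and to 2.04 Å at the end. C4-C3 reads 1.26 Å at the saddle, against 1.23 Å at the start and 1.33 Å at the end. The angle Au2-C4-C3 reads 108° in the transition structure, against 75° at the start and 131° at the end. The angle C1-Au2-C4 moves from 172° at the saddle to 174° at the end. Au2-C1 is 2.03 Å at the start, 2.03 Å at the saddle and 2.04 Å at the end.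

Now the energies. OrbMol v2 approximates ωB97M-V/def2-TZVPD, and a small network trained at that level on like steps corrected its electronic energies. The electronic energies hold no zero-point energy. The zero is the first minimum, in gas-phase electronic energy, unless said otherwise. The forward step takes a climb of 15.1 kcal/mol in electronic energy to the saddle point and carries a barrier that comes to 16.2 kcal/mol in free energy (298 K, one atmosphere, low modes treated after Grimme). One initial conformer lies behind the barrier. Counted from the start, the final form is 5.2 kcal/mol lower in electronic energy. Thermal terms stem from the potential without the correction. The free energy of the step at 298 K comes to -0.5 kcal/mol. The same saddle point also gives a barrier that comes to 20.3 kcal/mol in electronic energy for the way back.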